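Start with what sits on the reacting atoms in `[CH:3]#[N+:9][CH2-:6].COc1cccc([C:1]#[CH:4])c1>>COc1cccc([C:1]2=[CH:4][CH:3]=[N:9][CH2:6]2)c1`. The step drawn here, read from left to right, is a 1,3-dipolar cycloaddition of a nitrile ylide to an alkyne. The nitrile ylide `[CH:3]#[N+:9][CH2-:6]` is a chain of three atoms with a formal positive charge on N9 and a formal negative charge on C6. Its end carbon C3 carries one hydrogen and is triple-bonded to N9, and its other end, C6, is a methylene end with two hydrogens. The partner `COc1cccc([C:1]#[CH:4])c1` is a terminal alkyne: C4 carries one hydrogen, and C1 carries a benzene ring with a methoxy group meta to the alkyne. Two bonds form, C3-C4 and C6-C1. What is new in the product `COc1cccc([C:1]2=[CH:4][CH:3]=[N:9][CH2:6]2)c1` is a five-membered ring of C1, C4, C3, N9 and C6, with no formal charge on it. The C4-C1 triple bond of the alkyne is a double bond in that ring, and C3 now bears a double bond to N9 and a single bond to C4. C1 now bears C6 beside its aryl group.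

The geometries come from B3LYP-D3(BJ)/def2-SVP; the barriers, electronic energies in the gas phase, count from the separated molecules. The barrier of this step: 6.1 kcal/mol at B3LYP-D3(BJ)/def2-SVP; 8.8 kcal/mol at ωB97M-V/def2-TZVP; the move, +2.7 kcal/mol. Of its class 143 steps are computed alike: for them that move has a median of +2.8 kcal/mol, and eight of ten lie between +2.2 kcal/mol and +3.5 kcal/mol: this step lies inside that span. The barrier at ωB97M-V/def2-TZVP of a next step computed alike is estimated by its barrier at B3LYP-D3(BJ)/def2-SVP with the class's median added, give or take 0.7 kcal/mol: the sum lay that near in eight of ten or more of the steps counted. If nothing is added, this step's barrier at B3LYP-D3(BJ)/def2-SVP is 2.7 kcal/mol off the one at ωB97M-V/def2-TZVP; the sum with the median, 8.9 kcal/mol, is 0.1 kcal/mol off, within the allowance. This step is one of the 143 steps counted.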